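`C[S:6]Cc1ccco1.[CH3:7][Br:9]`

Let me read what is drawn. S6 carries a methyl group on one side. On the other side it carries a methylene group, and that methylene is attached to a furan ring. The ring has five atoms, one of them oxygen. C7 is a methyl carbon, and its only heavy neighbour is Br9. S6 is neutral on the left and bears a positive formal charge on the right. Br9 ends as bromide, with a negative formal charge. I write the step down: `C[S:6]Cc1ccco1.[CH3:7][Br:9]>>C[S@+:6](Cc1ccco1)[CH3:7].[Br-:9]`. The step drawn here, read from left to right, is a bimolecular alkylation of a sulfide by an alkyl halide to a sulfonium salt. Two bonds are in play. S6-C7 forms. C7-Br9 breaks. I fix that and move on.

What would a forecaster make of this from the structures alone? The forecaster reasoned that the sulfur lone pair would attack C7 from the back side. It judged the sulfide an ordinary nucleophile. The forecaster thought the bromide a good leaving group. A barrier typical of a sulfide alkylation by a methyl halide in a polar medium was expected, counted from the complex. In the forecaster's view the bond forming and the bond breaking would be coupled. The two changes should be synchronous, and the transition state should sit central. The forecaster pictured a single inversion at the methyl group. No intermediate should appear, and the path should run in one stage.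

Now to the calculation. Before any number I fix the convention. What follows is electronic energy at B3LYP-D3(BJ)/ma-def2-SVP (with p functions on hydrogen) in a conductor-like polarizable continuum model of acetonitrile wherever nothing else is named, with each barrier counted from the complex of the two partners; the geometries were optimised in that medium too. By bond order is meant the Wiberg bond order in the IAO basis.

I take S6-C7 and C7-Br9 as my two gauges. 27% into the stretch of the path in which the bonds change, the electronic energy at B3LYP-D3(BJ)/ma-def2-SVP (with p functions on hydrogen) in a conductor-like polarizable continuum model of acetonitrile stands at 10.7 kcal/mol above the complex of the two partners; S6-C7 is 2.65 Å long (bond order 0.19), C7-Br9 is 2.26 Å long (0.74).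

Where does the transition state lie? The transition state lies at 48% of the stretch of the path in which the bonds change. The blind forecast that the transition state would be central holds: judged by how far the bond changes have come at the transition state, 46% on average (under 40% early, over 60% late), the transition state is central; the per cent of the stretch says where it lies on the way, which is another measure.

How high is it? The calculation gives a barrier of 19.8 kcal/mol in electronic energy above the complex of the two partners at ωB97M-V/def2-TZVP//B3LYP-D3(BJ)/ma-def2-SVP (with p functions on hydrogen) in a conductor-like polarizable continuum model of acetonitrile. The path's own figure is a barrier of 14.1 kcal/mol in electronic energy above the complex of the two partners at B3LYP-D3(BJ)/ma-def2-SVP (with p functions on hydrogen) in a conductor-like polarizable continuum model of acetonitrile. The blind forecast of 22.0 kcal/mol for the barrier in electronic energy above the complex of the two partners at B3LYP-D3(BJ)/ma-def2-SVP (with p functions on hydrogen) in a conductor-like polarizable continuum model of acetonitrile lies 7.9 kcal/mol over the calculated value.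

Now each bond on its own. S6-C7 reaches half of its change at 54% of the stretch of the path in which the bonds change, and C7-Br9 reaches half of its change at 47% of that stretch. On their sequence, the blind forecast that the two bonds would change together along the path has the numbers leaning against it: they put the breaking of C7-Br9 ahead, though not by enough on every measure for a firm call. Then the shape of the whole path: the forecast that the path would run in one stage holds: along the path the bonds change in one stage.

Now S6-C7 and C7-Br9 once more, on the far side of the saddle. 96% into the stretch of the path in which the bonds change, the electronic energy at B3LYP-D3(BJ)/ma-def2-SVP (with p functions on hydrogen) in a conductor-like polarizable continuum model of acetonitrile stands at 1.8 kcal/mol below the complex of the two partners; S6-C7 is 1.92 Å long (bond order 0.92), C7-Br9 is 2.92 Å long (0.06). The point at 96% of that stretch is not the path's end: its energy stands 7.3 kcal/mol above the minimum at the product end of the path. The step comes with a -9.1 kcal/mol reaction energy in electronic energy between the minima at the two ends of the path at B3LYP-D3(BJ)/ma-def2-SVP (with p functions on hydrogen) in a conductor-like polarizable continuum model of acetonitrile.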